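`CC(C)/[CH:6]=[S+:3]/[O-:1].CC(C)O[CH:7]=[CH2:2]>>CC(C)O[C@H:7]1[C@H:6](C(C)C)[S:3][O:1][CH2:2]1`

`CC(C)/[CH:6]=[S+:3]/[O-:1].CN(C)C(=O)[CH:7]=[CH2:2]>>CC(C)[C@@H:6]1[S:3][O:1][CH2:2][C@H:7]1C(=O)N(C)C`

As drawn, from left to right, either reaction is a 1,3-dipolar cycloaddition of a sulfine (a thiocarbonyl oxide) to an alkene.

Both reactions start from the same sulfine, `CC(C)/[CH:6]=[S+:3]/[O-:1]`, in which C6 carries an isopropyl group and a double bond to S3, and S3 carries O1, with a positive formal charge on S3 and a negative one on O1. Its partner in each case is an alkene with a methylene end, C2, doubly bonded to C7. In the isopropoxy member this alkene is the vinyl ether `[CH2:2]=[CH:7]OC(C)C`, and in the dimethylcarbamoyl member it is the amide `[CH2:2]=[CH:7]C(=O)N(C)C`. In both reactions two bonds form, C6-C7 and O1-C2, while C6-S3 drops to a single bond and C7-C2 drops to a single bond. The one group that is changed stands on C7, an atom of the new bond C6-C7. The isopropoxy member has it attached through the ether oxygen, and the dimethylcarbamoyl member through the carbonyl carbon, which also bears the dimethylamino nitrogen. The products, `CC(C)O[C@@H:7]1[CH2:2][O:1][S:3][C@H:6]1C(C)C` and `CC(C)[C@@H:6]1[S:3][O:1][CH2:2][C@H:7]1C(=O)N(C)C`, are saturated five-membered rings running S3, O1, C2, C7, C6, with the isopropyl group on C6 and the changed group on C7.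

Gaps of 1.0 kcal/mol or less are left uncalled; the geometries come from B3LYP-D3(BJ)/def2-SVP for both kinds of energy, the harmonic frequencies from the same level; all barriers here come from one level, B3LYP-D3(BJ)/def2-SVP, in the gas phase; both members' barriers are counted from the separated molecules; for the free energies every molecule counts as an ideal gas at 1 atm and 298.15 K; from two separated molecules a barrier in free energy also counts the free motion that is lost when the two move as one at the saddle point, which the electronic energy leaves out. Each member's transition state is the exo one; the endo paths are not compared here.

The barriers in electronic energy are 13.4 kcal/mol for the isopropoxy member and 5.6 kcal/mol for the dimethylcarbamoyl member: the two lie 7.8 kcal/mol apart, and the dimethylcarbamoyl member has the lower barrier.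

The isopropoxy member comes to a barrier of 28.5 kcal/mol in free energy, the dimethylcarbamoyl member to one of 22.1 kcal/mol: the two lie 6.4 kcal/mol apart, and the dimethylcarbamoyl member has the lower barrier.

From electronic energy to free energy the isopropoxy member's barrier moves by +15.1 kcal/mol and the dimethylcarbamoyl member's by +16.5 kcal/mol; taken as the dimethylcarbamoyl member's barrier less the isopropoxy member's, the gap is -7.8 kcal/mol in electronic energy and -6.4 kcal/mol in free energy, a move of 1.4 kcal/mol.

Over 436 counted pairs, made of 356 reactions of this class, barriers move by 14.8 kcal/mol in the median, gaps by 0.4 kcal/mol, each taken without its sign; in eight of ten pairs the gap moves by 0.8 kcal/mol at most; of the 297 pairs whose gap is called in electronic energy, the order is kept in free energy by 245, turned round by none and too close to call for 52; the count holds this pair too.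

If a further pair of this class is in question, the gap in free energy is usually found within 0.8 kcal/mol of the gap in electronic energy; against a gap's 0.4 kcal/mol, a barrier's own median move is 14.8 kcal/mol: twice as much or more; how true the harmonic treatment is lies outside these numbers.

For this pair the gap's move is 1.4 kcal/mol: beyond the 0.8 kcal/mol of eight in ten; and the order stands: the lower barrier is the dimethylcarbamoyl member's in electronic energy and in free energy.

How often such an estimate holds was counted on some computed cases of the class; for further cases it may hold less often.

Oxidised sulfur needs a larger basis than def2-SVP. Outside that comparison, on the same geometries, the more reliable ωB97M-V/def2-TZVP gives electronic barriers of 26.3 kcal/mol for the isopropoxy member and 17.8 kcal/mol for the dimethylcarbamoyl member.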